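What changes in this ring closure when the group on the methylene beside the alkyne is swapped?

Let us begin with the one position that varies: the group carried by that methylene. Four groups are tried there: oxazol-2-yl, 3-furyl, methoxycarbonyloxy and ethoxy. Here is the oxazol-2-yl member as a whole reaction: `COC(=O)[N-:8][N+:2](C)=[CH2:1].c1coc(C[C:4]#[CH:7])n1>>COC(=O)[N:8]1[N:2](C)[CH2:1][C:4](Cc2ncco2)=[CH:7]1`. The other three alkynes are `C#CCc1ccoc1`, `C#CCOC(=O)OC` and `C#CCOCC`, and each meets the same partner, `C=[N+](C)[N-]C(=O)OC`.

Read that partner atom by atom. C1 is the methylene end of a double bond to N2, which bears a positive charge and a methyl group. N2 is joined to N8, which bears a negative charge and a methoxycarbonyl group. The alkyne offers C4, which carries the methylene, and C7, which carries a hydrogen. In every member, two bonds form: C1-C4 and N8-C7. C1-N2 drops to a single bond, and the triple bond C4-C7 ends as a double bond. The product holds a ring of five atoms, two nitrogens and three carbons, and neither nitrogen keeps a formal charge.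

Now look at where the members differ. The varied group is bonded to no reacting atom: in all four members, one methylene stands between it and C4. As drawn, the members fall into two pairs. In the oxazol-2-yl and 3-furyl members, the methylene is bonded to a carbon of a five-membered ring that contains oxygen. In the oxazole ring that carbon sits between the nitrogen and the oxygen, while in the furan ring one carbon separates it from the oxygen. In the methoxycarbonyloxy and ethoxy members, the methylene is bonded to an oxygen, and that oxygen carries a carbonyl carbon in the one and an ethyl group in the other.

So there are two questions for you: how high is each barrier, and what else changes along with it?

For the energies, here the level is ωB97M-V/def2-TZVP//B3LYP-D3(BJ)/def2-SVP in the gas phase, energies are told in electronic energy and a barrier is measured from the separated molecules, save where something else is named. Take the pair with oxygen on the methylene: the barrier in electronic energy above the separated molecules at ωB97M-V/def2-TZVP//B3LYP-D3(BJ)/def2-SVP in the gas phase for the methoxycarbonyloxy member, 4.6 kcal/mol, and that for the ethoxy member, 4.7 kcal/mol, are about the same. The pair with a ring on the methylene comes next: the barrier in electronic energy above the separated molecules at ωB97M-V/def2-TZVP//B3LYP-D3(BJ)/def2-SVP in the gas phase for the oxazol-2-yl member, 5.7 kcal/mol, and that for the 3-furyl member, 6.0 kcal/mol, are about the same. The calculation spreads the four over a range of 1.4 kcal/mol between the lowest and the highest value of the barrier in electronic energy above the separated molecules at ωB97M-V/def2-TZVP//B3LYP-D3(BJ)/def2-SVP in the gas phase in the series.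

Take one quantity at a time, starting from the products. In rising order of the reaction energy in electronic energy between the separate, relaxed molecules of the two sides at ωB97M-V/def2-TZVP//B3LYP-D3(BJ)/def2-SVP in the gas phase: the methoxycarbonyloxy member, -70.3 kcal/mol; the ethoxy member, -68.4 kcal/mol, and the 3-furyl member, -68.3 kcal/mol, and the oxazol-2-yl member, -68.0 kcal/mol, about the same.

Now step inside the transition state. Charges are IAO charges and bond orders are Wiberg bond orders in the IAO basis, at B3LYP-D3(BJ)/def2-SVP. Where on the path does it stand? The transition state is early in all four members. How far apart are the reacting atoms there? The two ring members have C1-C4 at 2.33 Å and N8-C7 at 2.21 Å at the transition state of the oxazol-2-yl member and C1-C4 at 2.29 Å and N8-C7 at 2.23 Å at the transition state of the 3-furyl member. The other two have C1-C4 at 2.30 Å and N8-C7 at 2.23 Å at the transition state of the methoxycarbonyloxy member and C1-C4 at 2.30 Å and N8-C7 at 2.23 Å at the transition state of the ethoxy member.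

Which of the two new bonds has come further? Go through this one member at a time. C1-C4 stands at 27% of its change in bond order at the transition state of the oxazol-2-yl member, and N8-C7 stands at 24% of its change in bond order. C1-C4 and N8-C7 are about equally far along at the transition state of the oxazol-2-yl member. Turning to the member with a carbonyl carbon on its oxygen, C1-C4 stands at 27% of its change in bond order at the transition state of the methoxycarbonyloxy member, and N8-C7 stands at 23% of its change in bond order. At the transition state of the methoxycarbonyloxy member, C1-C4 and N8-C7 are about equally far along.

Now read the charge on C4, the alkyne carbon that bears the methylene. The calculation places -0.13 e on C4 at the transition state of the methoxycarbonyloxy member and -0.12 e on C4 at the transition state of the ethoxy member. The two ring members carry -0.10 e on C4 at the transition state of the oxazol-2-yl member and -0.09 e on C4 at the transition state of the 3-furyl member.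

Does the charge on C4 at the transition state go along with the barrier?

Among the four members, in every pair that differs in both, the lower barrier in electronic energy above the separated molecules at ωB97M-V/def2-TZVP//B3LYP-D3(BJ)/def2-SVP in the gas phase goes with the more negative charge on C4 at the transition state.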